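`C[c:4]1[n:10][n:6][cH:3][n:8][n:11]1.O=C/[CH:1]=[CH:2]/C(F)(F)F>>C[C@:4]12[N:10]=[N:6][C@H:3]([N:8]=[N:11]1)[C@H:2](C(F)(F)F)[C@H:1]2C=O`

`C[c:4]1[n:10][n:6][cH:3][n:8][n:11]1.CC/[CH:2]=[CH:1]/C=O>>CC[C@H:2]1[C@H:3]2[N:6]=[N:10][C@:4](C)([N:11]=[N:8]2)[C@@H:1]1C=O`

The pair shown is made of two reactions of a single class: each time, from left to right as drawn, a Diels-Alder reaction of an azine with an alkene or allene.

One group separates the two structures: the trifluoromethyl member carries a trifluoromethyl group where the ethyl member carries an ethyl group. On the left-hand side of each reaction stand two molecules. One is the same tetrazine in both members, a six-membered ring of four nitrogens and two carbons, with a methyl group on C4 and a hydrogen on C3. The other is an alkene whose carbons C1 and C2 each carry one hydrogen, with a formyl group on C1. On the right-hand side stands one molecule that holds every atom of both partners. Two bonds form, C4-C1 and C3-C2, and as drawn no bond is gone outright. The alkene bond C1-C2 drops to a single bond. In the former tetrazine ring, C4-N10, C4-N11, N6-C3 and N8-C3 drop to single bonds, while N10-N6 and N11-N8 rise to double bonds. C3 and C4 are now the bridgeheads of a bicycle, joined by three bridges of two atoms each: N10-N6, N11-N8 and C1-C2. The changed group sits directly on an atom whose bonds change. On the left-hand side it stands on C2, one end of the alkene bond; on the right-hand side it stands on that same C2, now bonded to C3.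

The four numbers rest on the structures optimised at B3LYP-D3(BJ)/def2-SVP; only the level changes; the reaction energies stay electronic and in the gas phase; one definition serves both members: right-hand side less left-hand side, taken between the separate, relaxed molecules of the two sides; lower means more negative or less positive, and a lower member is named only where the two differ by more than 1.0 kcal/mol.

For the reaction energy at M06-2X/def2-TZVP the calculation returns -20.0 kcal/mol for the trifluoromethyl member and -17.2 kcal/mol for the ethyl member: a difference of 2.8 kcal/mol, and the trifluoromethyl member lies lower.

The trifluoromethyl member's reaction energy at ωB97M-V/def2-TZVP amounts to -22.9 kcal/mol, the ethyl member's to -20.3 kcal/mol; the difference comes to 2.6 kcal/mol, and the lower value belongs to the trifluoromethyl member.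

The ethyl member's reaction energy less the trifluoromethyl member's equals the energy of an exchange on paper, in which the ethyl member's reaction runs forwards and the trifluoromethyl member's backwards.

Between M06-2X/def2-TZVP and ωB97M-V/def2-TZVP the shifts in reaction energy are -2.9 kcal/mol for the trifluoromethyl member, -3.1 kcal/mol for the ethyl member: the difference goes from +2.8 kcal/mol to +2.6 kcal/mol, a change of 0.2 kcal/mol.

The count for this class covers 319 pairs built from 277 reactions: 0.3 kcal/mol is the median size of a difference's change, 2.9 kcal/mol that of a reaction energy's shift; in eight pairs out of ten the change is 0.7 kcal/mol or less; for the 234 pairs that can be ranked at M06-2X/def2-TZVP, the ranking at ωB97M-V/def2-TZVP is the same in 206, reversed in none and too close to call in 28; this pair is one of the pairs counted for the class.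

In the case of one more pair from this class, the difference at M06-2X/def2-TZVP is kept as the estimate at ωB97M-V/def2-TZVP, with 0.7 kcal/mol either way covering eight cases out of ten; of the 234 ranked pairs the ranking survives in 206; for a single reaction energy the median shift is 2.9 kcal/mol: at least twice a difference's 0.3 kcal/mol; what is measured is the change of level, not the error of either level.

This pair: a change of 0.2 kcal/mol in the difference, within the 0.7 kcal/mol that covers eight pairs in ten; the ranking is the same both times: the trifluoromethyl member lies lower at M06-2X/def2-TZVP and at ωB97M-V/def2-TZVP.

How often such an estimate holds was counted on some computed cases of the class; for further cases it may hold less often.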